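`C[CH2:3][OH:8].C[C:6](CC(F)(F)F)=[O:9]>>C[CH:3]=[O:8].C[C@H:6](CC(F)(F)F)[OH:9]`

`C[CH2:3][OH:8].COC(=O)OC[C:6](C)=[O:9]>>C[CH:3]=[O:8].COC(=O)OC[C@H:6](C)[OH:9]`

The pair shown is made of two reactions of a single class: from left to right as drawn, an uncatalysed transfer of two hydrogens from an alcohol to a carbonyl group each time.

The single change between the two structures is one group: the trifluoromethyl member carries a trifluoromethyl group where the methoxycarbonyloxy member carries a methoxycarbonyloxy group. The left-hand side of each reaction holds ethanol, with H8 on O8 and H3 on C3, and a ketone, whose carbonyl carbon C6 is double-bonded to O9 and bears a methyl group and a methylene group. The right-hand side holds acetaldehyde, whose carbonyl group is C3 and O8, and a secondary alcohol, in which C6 carries the former H3 and O9 carries the former H8. In both reactions the right-hand side has two bonds that the left-hand side lacks, H3-C6 and H8-O9, while H3-C3 and O8-H8 are gone; C3-O8 rises to a double bond and C6-O9 drops to a single bond. The changed group is bonded to the methylene carbon next to C6, by its own carbon in the trifluoromethyl member and by an oxygen in the methoxycarbonyloxy member. That methylene carbon stands between the group and C6 in the ketone and in the alcohol alike, which places the group further off from the atoms whose bonds change, on each side.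

A difference of 1.0 kcal/mol or less is too close to call; above that, the lower reaction energy is the more negative or less positive one; the four reaction energies are computed at B3LYP-D3(BJ)/def2-SVP for the gas phase; both reaction energies are defined alike: the difference between the separate, relaxed molecules of the two sides, with the left-hand side subtracted; reactants and products keep the structures optimised at B3LYP-D3(BJ)/def2-SVP, where their harmonic frequencies are computed as well; a molecule's zero-point-corrected energy takes in, beside the electronic energy, the energy that its harmonic vibrations keep at absolute zero.

The trifluoromethyl member's reaction energy in electronic energy amounts to 0.3 kcal/mol, the methoxycarbonyloxy member's to -1.1 kcal/mol; the methoxycarbonyloxy member's reaction energy is the lower of the two, by 1.4 kcal/mol.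

The trifluoromethyl member has a reaction energy of 0.3 kcal/mol in the zero-point-corrected energy, the methoxycarbonyloxy member one of -1.0 kcal/mol: the methoxycarbonyloxy member is lower in reaction energy by 1.3 kcal/mol.

Run the methoxycarbonyloxy member's reaction forwards and the trifluoromethyl member's backwards, on paper: the energy of that exchange is the methoxycarbonyloxy member's reaction energy less the trifluoromethyl member's.

The step from electronic energy to the zero-point-corrected energy changes the reaction energy of the trifluoromethyl member by 0.0 kcal/mol and that of the methoxycarbonyloxy member by +0.1 kcal/mol: the difference goes from -1.4 kcal/mol to -1.3 kcal/mol, a change of 0.1 kcal/mol.

From 215 reactions of this class 242 pairs were formed and counted: by size, reaction energies shift by 0.3 kcal/mol in the median and differences change by 0.2 kcal/mol; eight in ten differences change by no more than 0.4 kcal/mol; a lower member is named in electronic energy in 153 pairs; in the zero-point-corrected energy that member stays lower in 145, gives way in none, and the call is too close in 8; this pair was itself counted.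

In the case of one more pair from this class, the difference in electronic energy serves as the estimate in the zero-point-corrected energy, to within 0.4 kcal/mol eight times out of ten; of the 153 ranked pairs the ranking survives in 145; for a single reaction energy the median shift is 0.3 kcal/mol, above the difference's 0.2 kcal/mol yet under two times that; what is measured is the change of the kind of energy, not the error of the harmonic treatment.

In this pair the difference changes by 0.1 kcal/mol, within the rule's 0.4 kcal/mol; the methoxycarbonyloxy member stays the lower member, in electronic energy and in the zero-point-corrected energy.

How often such an estimate holds was counted on some computed cases of the class; for further cases it may hold less often.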